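A methyl ester group and a pyridine ring, joined through the carbon next to its nitrogen, sit on the reacting carbons of this bicycle: `COC(=O)[C:8]1=[CH:2][C@H:5]2[C:4](=O)[O:7][C@@H:1]1[CH:6]=[C:10]2c1ccccn1>>COC(=O)[c:8]1[cH:2][cH:5][c:10](-c2ccccn2)[cH:6][cH:1]1.O=[C:4]=[O:7]`. As drawn, from left to right, this step is a retro-Diels-Alder loss of carbon dioxide from the bicyclic adduct of a 2-pyrone and an alkyne.

The reactant has a ring of six carbons, C1, C8, C2, C5, C10 and C6, and a lactone bridge spans that ring between C1 and C5. These two atoms are the bridgeheads, and each bears one hydrogen. The lactone bridge runs from C5 through the carbonyl carbon C4 and the ring oxygen O7 to C1. The other two bridges are carbon pairs, C8 with C2 and C10 with C6, and each pair is drawn with a double bond. The ester group stands on C8, which is bonded directly to the bridgehead C1, while C2 bears one hydrogen and links C8 to C5. The pyridine ring stands on C10, which is bonded directly to the bridgehead C5, while C6 bears one hydrogen and links C10 to C1. C8 and C10 lie opposite each other in the ring of six.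

Two bonds break, C5-C4 and C1-O7, and each of them joins the lactone bridge to a bridgehead. O7-C4 rises to a double bond, and C4 with its two oxygens is carbon dioxide, `O=C=O`. C5-C2, C5-C10, C8-C1 and C1-C6, the four ring bonds at the bridgeheads, each gain double-bond character. C2-C8 and C10-C6, the two bonds drawn double in the reactant, give up double-bond character. What is new in `COC(=O)[c:8]1[cH:2][cH:5][c:10](-c2ccccn2)[cH:6][cH:1]1` is the benzene ring, which carries the ester group on C8 and the pyridine ring on C10 in para positions.

B3LYP-D3(BJ)/def2-SVP for energies, geometries and harmonic frequencies alike, an ideal gas at 298.15 K and 1 atm; in this class one molecule passes through the saddle point, and barriers count from the reactant at its lowest located minimum. Added here are the changes in zero-point energy and thermal enthalpy and the entropy term, which is minus the temperature times the change in entropy. The barrier goes from 14.9 kcal/mol in electronic energy to 12.9 kcal/mol in free energy: by -2.0 kcal/mol. The entropy term alone comes to -0.4 kcal/mol: a single molecule keeps its translation and nearly all its rotation on the way to the saddle point. 163 reactions of the class are counted: their median correction is -1.9 kcal/mol, and four of five run from -2.2 kcal/mol to -1.5 kcal/mol; here it lies inside that range. Taking 1.9 kcal/mol off the electronic barrier of each of these reactions gave the one in free energy to within 0.4 kcal/mol in at least four cases in five: the margin to keep. Here: 14.9 kcal/mol less 1.9 kcal/mol leaves 13.0 kcal/mol, against 12.9 kcal/mol computed: 0.1 kcal/mol apart, inside the margin.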